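Shown the reaction `C[C:4](=O)[CH:7](C)[C:8](=O)[C:5](N)=O>>C[CH:7]=[C:8]=O.C[C:4](=O)[C:5](N)=O`, the forecaster thought of the amide carbon C5 migrating from C8 across to C4 while the chain between them split apart.

The drawn structures allow a closer reading before any energy enters. In the reactant, C7 carries a methyl group and a hydrogen, and it stands between the acetyl carbon C4 and the ketone carbon C8. C8 is bonded in turn to C5, the carbon of the amide group. C5-C4 forms, while C7-C4 and C8-C5 break. C7-C8 rises to a double bond. The atoms C7 and C8 end up in the ketene `C[CH:7]=[C:8]=O`, and C4 and C5 end up directly joined in `C[C:4](=O)[C:5](N)=O`. C4, C7, C8 and C5 are the reacting atoms, and at the transition state they form a ring of four atoms.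

The forecaster reasoned that a shift breaking two carbon-carbon single bonds and forming one should be costly. It thought that the four reacting centres should offer no lone pair to carry the electrons around a smooth cyclic path. The forecaster argued that the developing ketene should assist the loss of C7-C4. It assumed that C5 should be a reasonably good migrating group because its carbonyl could accept electron density in transit. It judged that the new C5-C4 bond should give little thermodynamic pull because it would join two electron-poor carbonyl carbons. The forecaster inferred a figure for the barrier from these arguments.

For the saddle point, the forecaster pictured C5 roughly midway between its old and new partners. It expected C5-C4 and C8-C5 to be close in length, with C8-C5 slightly the longer. It expected the ketene geometry to be only partly developed, and it concluded that the transition state should be central.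

The cost of the step comes next. The level is ωB97M-V/def2-TZVP//B3LYP-D3(BJ)/def2-SVP in the gas phase and the energies are given in electronic energy, unless something else is named; a barrier is counted from the minimum at the reactant end of the path. For the overall change, the calculation arrives at a reaction energy in electronic energy between the minima at the two ends of the path at ωB97M-V/def2-TZVP//B3LYP-D3(BJ)/def2-SVP in the gas phase that comes to 24.9 kcal/mol. The saddle point presents a 74.9 kcal/mol barrier in electronic energy above the minimum at the reactant end of the path at ωB97M-V/def2-TZVP//B3LYP-D3(BJ)/def2-SVP in the gas phase. The blind forecast of 58.0 kcal/mol for the barrier in electronic energy above the minimum at the reactant end of the path at ωB97M-V/def2-TZVP//B3LYP-D3(BJ)/def2-SVP in the gas phase was 16.9 kcal/mol too low.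

The geometry of the four-membered arrangement can now be taken bond by bond. The new bond ends as C5-C4 at 1.55 Å at the product end of the path, and the optimised saddle point has C5-C4 at 1.87 Å at the transition state. The forecast of 2.05 Å for C5-C4 was 0.18 Å too long. On the side of the departing amide carbon, the path begins with C8-C5 at 1.55 Å at the reactant end of the path, and the saddle point has C8-C5 at 2.20 Å at the transition state. The forecast of 2.10 Å for C8-C5 was 0.10 Å too short, which counts as a hit. C5-C4 and C8-C5 differ more in length than the forecaster expected, with C5 lying nearer to C4. For the remaining breaking bond, the structures show C7-C4 at 1.54 Å at the reactant end of the path and C7-C4 at 1.63 Å at the transition state.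

Distances alone leave the electronic side of the change open, and for that side the charges are IAO charges and the bond orders are of Wiberg's kind, in the IAO basis, at B3LYP-D3(BJ)/def2-SVP. The saddle point shows a bond order of 0.50 for C5-C4 at the transition state, a bond order of 0.76 for C7-C4 and a bond order of 0.21 for C8-C5. Inside the departing fragment there is a bond order of 1.11 for C7-C8.

The charges on the ring atoms can be set side by side in the same way. The acetyl carbon appears as C4 with a charge of 0.40 e at the reactant end of the path and C4 with a charge of 0.29 e at the transition state. The amide carbon appears as C5 with a charge of 0.38 e at the reactant end of the path and C5 with a charge of 0.29 e at the transition state. The ketene carbon bearing the oxygen appears as C8 with a charge of 0.35 e at the reactant end of the path and C8 with a charge of 0.51 e at the transition state.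

What remains is how far each bond has travelled. C5-C4 stands at 56% of its change in bond order, C7-C4 stands at 18% of its change in bond order and C8-C5 stands at 77% of its change in bond order. On average the three forming and breaking bonds stand at 50% of their change in bond order, and the calculation adds a synchronicity of 0.68 at the transition state. Along the path C7-C4 lags behind C8-C5, and along the path C7-C4 lags behind C5-C4. The path has a single stage. The blind forecast that the transition state would be central holds: the saddle point is central.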